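`C/[N:5]=[N+:4](\C)[N-:3]C1CC1.C1[CH:6]=[CH:1]1>>C[N:5]1[N:4](C)[N:3](C2CC2)[C@H:1]2C[C@@H:6]12`

`C/[N:5]=[N+:4](\C)[N-:3]C.C1[CH:6]=[CH:1]1>>C[N:5]1[N:4](C)[N:3](C)[C@H:1]2C[C@@H:6]12`

Each of the two reactions drawn here, read from left to right, is a 1,3-dipolar cycloaddition of an azimine to an alkene.

The single change between the two structures is the group on N3: a cyclopropyl group in the cyclopropyl member, a methyl group in the methyl member. The azimine is an open chain of three nitrogens, N5, N4 and N3, with a double bond N5-N4, a single bond N4-N3, a positive formal charge on N4 and a negative formal charge on N3. N5 and N4 each bear a methyl group. The alkene partner, common to both members, is a three-membered ring of C6, C1 and one methylene carbon, with the double bond between C6 and C1. In each member two bonds form, N5-C6 and N3-C1, and no bond breaks. N5-N4 drops to a single bond, and C6-C1 drops to a single bond. The changed group sits directly on N3, an atom that gains a bond. Each product is neutral and bicyclic: a saturated ring of five atoms, N5, N4, N3, C1 and C6, shares the C6-C1 bond with the three-membered ring of the alkene. The nitrogens keep their groups: methyl on N5, methyl on N4, and the cyclopropyl or methyl group on N3.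

The barriers are given in electronic energy, in the gas phase; at 1.0 kcal/mol or less a gap counts as too close to call; each structure is the one optimised at B3LYP-D3(BJ)/def2-SVP, whatever the level of its energy; both members' barriers are counted from the separated molecules.

At M06-2X/def2-TZVP the calculation gives 10.2 kcal/mol for the cyclopropyl member and 12.6 kcal/mol for the methyl member: the two lie 2.4 kcal/mol apart, and the cyclopropyl member has the lower barrier.

The barriers at ωB97M-V/def2-TZVP are 10.0 kcal/mol for the cyclopropyl member and 12.7 kcal/mol for the methyl member: the cyclopropyl member has the lower barrier, by 2.7 kcal/mol.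

Set against M06-2X/def2-TZVP, ωB97M-V/def2-TZVP moves the cyclopropyl member's barrier by -0.2 kcal/mol and the methyl member's by +0.1 kcal/mol; the methyl member's barrier less the cyclopropyl member's makes a gap of +2.4 kcal/mol before the change and of +2.7 kcal/mol after, a move of 0.3 kcal/mol.

Taking the counted pairs of the class together, 210 pairs of 168 reactions, the sizes of the moves have these medians: 0.5 kcal/mol for a barrier, 0.2 kcal/mol for a gap; for eight of ten gaps the move is 0.5 kcal/mol or less; 139 of the pairs have a gap that is called at M06-2X/def2-TZVP: at ωB97M-V/def2-TZVP the order is kept in 128 of these, turned round in none and too close to call in 11; the class's count takes in this pair too.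

With a further pair of the class in view, what the gap is at M06-2X/def2-TZVP serves as the estimate at ωB97M-V/def2-TZVP, and eight of ten stay within 0.5 kcal/mol of that; against a gap's 0.2 kcal/mol, a barrier's own median move is 0.5 kcal/mol: twice as much or more; these numbers are on the change of level alone, not on how true either level is.

This pair's own move of the gap, 0.3 kcal/mol, lies within the 0.5 kcal/mol that covers eight cases of ten; the order of the two holds, with the cyclopropyl member the lower at M06-2X/def2-TZVP as at ωB97M-V/def2-TZVP.

How often such an estimate holds was counted on some computed cases of the class; for further cases it may hold less often.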